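Start with the drawing and read off which groups sit on the reacting atoms: `F/[CH:7]=[CH:5]/COC/[CH:1]=[CH:2]/[C:6](Cl)=[CH2:4]>>F[C@H:7]1[CH2:4][C:6](Cl)=[CH:2][C@@H:1]2COC[C@@H:5]21`. Fluorine sits on C7. Chlorine sits on C6, right next to C4. C1 and C5 each carry a methylene group, and those two methylene groups are joined through one oxygen atom, so the reacting ends belong to one molecule. As drawn, from left to right, this step is an intramolecular Diels-Alder reaction. Which bonds must change? C4-C7 forms and C1-C5 forms. C6-C2 rises to a double bond. C4-C6, C2-C1 and C7-C5 each drop to a single bond. In the drawn product a six-membered carbon ring shares an edge with a five-membered ring holding the oxygen. At the saddle point the ring fusion is cis.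

How high should the climb be? The forecaster judged the fluorine and the chlorine to be weak influences. The forecaster thought the barrier should resemble that of a plain hydrocarbon case. It reasoned that the chain should lower the barrier somewhat by holding the two ends near each other. It also expected the short chain to force a twisted approach, and that approach would cost energy. And how far down should the step go? The forecaster reasoned that trading two pi bonds for two sigma bonds should be strongly exothermic. It expected a small further gain from moving fluorine onto a saturated carbon. The fused five-membered ring should take some of that back.

Now to the calculation. The level is ωB97M-V/def2-TZVP//B3LYP-D3(BJ)/def2-SVP in the gas phase, the energies are given in electronic energy and a barrier is counted from the reactant at its lowest located minimum, unless something else is named. For this saddle point the calculation gives a barrier that comes to 29.4 kcal/mol above the reactant at its lowest located minimum, in electronic energy at ωB97M-V/def2-TZVP//B3LYP-D3(BJ)/def2-SVP in the gas phase. The blind forecast of 26.0 kcal/mol for the barrier in electronic energy above the reactant at its lowest located minimum at ωB97M-V/def2-TZVP//B3LYP-D3(BJ)/def2-SVP in the gas phase was 3.4 kcal/mol too low.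

From where do you count, though? The reactant end of the path is a minimum of its own, a second starting point. The calculation arrives at a barrier that comes to 26.4 kcal/mol above the minimum at the reactant end of the path, in electronic energy at ωB97M-V/def2-TZVP//B3LYP-D3(BJ)/def2-SVP in the gas phase.

How far does the number move with the level? Here the structures stay fixed while the energy method changes. Keeping the structures of the saddle point and of the minima on both sides as B3LYP-D3(BJ)/def2-SVP gave them, the barrier in electronic energy above the reactant at its lowest located minimum in the gas phase is 24.7 kcal/mol at B3LYP-D3(BJ)/def2-SVP, 29.3 kcal/mol at B3LYP/6-31G(d), 23.2 kcal/mol at B3LYP-D3(BJ)/6-31G(d), 24.3 kcal/mol at PBE0-D3(BJ)/def2-TZVP and 29.4 kcal/mol at ωB97M-V/def2-TZVP. Now set each against the level of the geometry. Set against B3LYP-D3(BJ)/def2-SVP, B3LYP/6-31G(d)//B3LYP-D3(BJ)/def2-SVP raises the barrier, counted from the reactant at its lowest located minimum, by 4.6 kcal/mol; both barriers are in electronic energy in the gas phase. Set against B3LYP-D3(BJ)/def2-SVP, B3LYP-D3(BJ)/6-31G(d)//B3LYP-D3(BJ)/def2-SVP lowers the barrier, counted from the reactant at its lowest located minimum, by 1.5 kcal/mol; both barriers are in electronic energy in the gas phase. Set against B3LYP-D3(BJ)/def2-SVP, PBE0-D3(BJ)/def2-TZVP//B3LYP-D3(BJ)/def2-SVP moves the barrier, counted from the reactant at its lowest located minimum, by 0.4 kcal/mol: the two values count as about the same; both barriers are in electronic energy in the gas phase.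

Where does the step lead? The step has a reaction energy of -43.6 kcal/mol between the reactant and the product, each at its lowest located minimum, in electronic energy at ωB97M-V/def2-TZVP//B3LYP-D3(BJ)/def2-SVP in the gas phase. The blind forecast of -38.0 kcal/mol for the reaction energy in electronic energy between the reactant and the product, each at its lowest located minimum at ωB97M-V/def2-TZVP//B3LYP-D3(BJ)/def2-SVP in the gas phase was 5.6 kcal/mol too high. The path has a reaction energy of -46.3 kcal/mol between the minima at the two ends of the path, in electronic energy at ωB97M-V/def2-TZVP//B3LYP-D3(BJ)/def2-SVP in the gas phase. The same path shows a reaction energy of -42.7 kcal/mol between the minima at the two ends of the path, in electronic energy at B3LYP-D3(BJ)/def2-SVP in the gas phase.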